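What may be claimed before any number? The structures come first, and the pentafluorophenyl member is drawn as `C[C:3](C)=[N+:9]=[N-:8].Fc1c(F)c(F)c(C[C:7]#[CH:5])c(F)c1F>>C[C:3]1(C)[N:9]=[N:8][C:7](Cc2c(F)c(F)c(F)c(F)c2F)=[CH:5]1`. C3, the diazo carbon, carries two methyl groups. C5, the alkyne end, carries a hydrogen. C7, the inner alkyne carbon, carries a methylene group, and the aryl ring hangs on that methylene. The 4-fluorophenyl member has the alkyne `[CH:5]#[C:7]Cc1ccc(F)cc1` in place of `[CH:5]#[C:7]Cc1c(F)c(F)c(F)c(F)c1F`, with the same diazo partner `C[C:3](C)=[N+:9]=[N-:8]`. The change sits on that ring, beyond the methylene; neither C7 nor C5 carries a fluorine. Two new bonds are drawn, C3-C5 and N8-C7, and C3-N9 drops to a single bond, while C5-C7 drops from a triple to a double bond. The product `CC1(C)C=C(Cc2c(F)c(F)c(F)c(F)c2F)N=N1` has a ring of five atoms.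

What can a ring beyond a methylene do to the alkyne? The forecaster reasoned that the diazo compound would attack as a nucleophilic dipole through C3. It reasoned that five fluorines would pull on the ring and that this pull would reach the alkyne and lower its empty orbital. It expected a single para fluorine to be a weak perturbation. The forecaster judged that the saturated spacer would damp the effect. It expected the pentafluorophenyl member to have the lower barrier, and it guessed the gap as well.

Unless the sentence names something else, read every energy as electronic energy at ωB97M-V/def2-TZVP on geometries from B3LYP-D3(BJ)/def2-SVP in the gas phase and every barrier as measured from the separated molecules. On the order of the two members, the blind forecast that the pentafluorophenyl member would have the lower barrier holds: the barrier in electronic energy above the separated molecules at ωB97M-V/def2-TZVP//B3LYP-D3(BJ)/def2-SVP in the gas phase for the 4-fluorophenyl member, 12.0 kcal/mol, is higher than that for the pentafluorophenyl member, 10.5 kcal/mol. For the size of the gap, the barrier in electronic energy above the separated molecules at ωB97M-V/def2-TZVP//B3LYP-D3(BJ)/def2-SVP in the gas phase of the 4-fluorophenyl member lies 1.5 kcal/mol above that of the pentafluorophenyl member. The blind forecast of 1.2 kcal/mol for the gap by which the pentafluorophenyl member would lie below the other, both barriers taken in electronic energy above the separated molecules at ωB97M-V/def2-TZVP//B3LYP-D3(BJ)/def2-SVP in the gas phase, came out 0.3 kcal/mol too small, which counts as a hit.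

A gap in energy still leaves the geometry to be asked about. What do the forming bonds C3-C5 and N8-C7 look like in each transition state? Bond orders are Wiberg bond orders in the IAO basis, at B3LYP-D3(BJ)/def2-SVP. The two members are about the same in the C3-C5 distance, the N8-C7 distance, the mean share of their change in bond order that the two forming bonds have made and the synchronicity, all at the transition state. And where on the path does the saddle point lie? The transition state is early in both members.

Where does the step end? The reaction energy in electronic energy between the separate, relaxed molecules of the two sides at ωB97M-V/def2-TZVP//B3LYP-D3(BJ)/def2-SVP in the gas phase for the pentafluorophenyl member, -62.1 kcal/mol, is lower than that for the 4-fluorophenyl member, -61.0 kcal/mol. One question remains: what do the two members show at the level that supplied the geometries? There, the barrier in electronic energy above the separated molecules at B3LYP-D3(BJ)/def2-SVP in the gas phase for the 4-fluorophenyl member, 9.0 kcal/mol, is higher than that for the pentafluorophenyl member, 7.6 kcal/mol.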